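The alcohol `CC(C)[CH:8]([OH:2])[CH3:7]` has its reacting carbon C8 bonded to four different groups: the hydroxyl oxygen O2, which carries H2, the methyl group C7, an isopropyl group and one hydrogen. Its partner `N=[C:6]=[NH:3]` is the parent carbodiimide: the central carbon C6 has a double bond to N3 and a double bond to a second, unlabelled nitrogen, and each nitrogen carries one hydrogen. C6 itself bears no hydrogen and no carbon group as drawn. The step as drawn is `N=[C:6]=[NH:3].CC(C)[CH:8]([OH:2])[CH3:7]>>[H]/N=[C:6](\[NH2:3])[CH3:7].CC(C)[CH:8]=[O:2]`. What is called its class here: steps of two public data sets, computed anew, whose bonds form, break and change in order between the same elements and in the same pattern as this one's.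

Two bonds break and two form. On the alcohol side, C8-C7 breaks, so the methyl group C7 leaves C8 with its three hydrogens intact, and O2-H2 breaks, so the hydroxyl hydrogen leaves O2. On the partner side, C7-C6 forms, which puts that methyl group on the central carbon, and N3-H2 forms, which gives N3 a second hydrogen. C8-O2 rises to a double bond, and C6-N3 drops to a single bond. The double bond from C6 to the unlabelled nitrogen, and the isopropyl group and hydrogen on C8, take no part in these changes as drawn. At the saddle point the reacting atoms make a ring of six: H2, O2, C8, C7, C6 and N3. The products are an amidine, whose C6 bears the methyl group, an amino nitrogen and an imine nitrogen, and an aldehyde, whose carbonyl carbon C8 bears the isopropyl group and one hydrogen.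

Geometries from B3LYP-D3(BJ)/def2-SVP; on them electronic energies in the gas phase, barriers from the separated molecules. This step's barrier is 73.4 kcal/mol at B3LYP/def2-SVP and 66.6 kcal/mol at B3LYP-D3(BJ)/def2-SVP: it moves by -6.8 kcal/mol. The class's own record, 130 steps computed alike: a median move of -6.7 kcal/mol, eight of ten from -8.1 kcal/mol to -5.5 kcal/mol: this step lies inside that span. Add the class's median to a barrier at B3LYP/def2-SVP: in eight of ten or more of these steps the sum lay within 1.4 kcal/mol of the barrier at B3LYP-D3(BJ)/def2-SVP; on a next step of the class allow for as much. On this step itself 73.4 kcal/mol with the median added gives 66.7 kcal/mol, 0.1 kcal/mol from the 66.6 kcal/mol at B3LYP-D3(BJ)/def2-SVP: within that allowance; without the median added the miss is 6.8 kcal/mol; this step is one of the 130 steps counted.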